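All the forecaster had was a drawing of the two sides, the list of bonds that change, the level, the medium and the question; it had no number from the calculation. It could see atoms and connections, and it could see no length, charge or energy.

The step as drawn is `CS[C@@H]1C[C@:7]2(C)[N:8]=[CH:6][C@H:3]1[N:9]=[N:2]2>>CS[C@@H]1C[C:7](C)=[N:8][CH:6]=[CH:3]1.[N:9]#[N:2]`. As drawn, from left to right, this step is a retro-Diels-Alder loss of dinitrogen from the bicyclic adduct of an azine and an alkene.

Read the left side atom by atom. The six-membered ring runs through C7, N8, C6, C3, the carbon with the methylthio group and a methylene carbon. N8 and C6 are joined by a double bond, so the ring holds an imine unit. C7 carries a methyl group and is bonded directly to N8, while C3 is bonded to C6. The azo unit bridges the ring, with N2 on C7 and N9 on C3. To reach the right side, C7-N2 and N9-C3 break, and the two nitrogens leave as dinitrogen, in which N2-N9 rises to a triple bond. In the ring that stays, C7-N8 rises to a double bond, C3-C6 rises to a double bond and C6-N8 drops to a single bond.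

The forecaster reasoned that the nitrogen triple bond and the new conjugated double bonds would make the step strongly exothermic. It reasoned that the imine unit should stabilise the radical-like centres at both carbons. It expected this help to keep the barrier below that of an all-carbon analog. The forecaster judged C7-N2 the more weakly held bond of the two. It reasoned that the electron pair on N8 would push into that bond. It expected C7-N2 to be stretched further than N9-C3 at the saddle point. The forecaster thought that so strong a driving force would pull the saddle point toward the reactant side. It reasoned that turning two sigma bonds into pi bonds would pull it back again. It concluded that the transition state would be central. It concluded with a figure for the barrier and a distance for each of the two breaking bonds.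

Now the calculation, beginning with those two bonds. The optimised bicycle has C7-N2 measuring 1.52 Å at the reactant end of the path and N9-C3 measuring 1.52 Å. At the methyl-bearing carbon the saddle point has C7-N2 measuring 1.79 Å at the transition state. The forecast of 2.20 Å for C7-N2 came out 0.41 Å too long. The other end of the azo bridge has N9-C3 measuring 1.83 Å. The forecast of 2.00 Å for N9-C3 came out 0.17 Å too long.

Lengths are one yardstick, and bond orders are another. The bond orders are of Wiberg's kind, in the IAO basis and the charges are IAO charges, at B3LYP-D3(BJ)/def2-SVP. The same structure carries C7-N2 with a bond order of 0.59 at the transition state and N9-C3 with a bond order of 0.58. In the ring it carries C7-N8 with a bond order of 1.23, C3-C6 with a bond order of 1.23 and C6-N8 with a bond order of 1.60. The departing nitrogen pair has N2-N9 with a bond order of 2.31. C7-N2 stands at 35% of its change in bond order, and N9-C3 stands at 38% of its change in bond order. The two breaking bonds have made 36% of their change in bond order on average. The blind forecast that the transition state would be central does not hold: the saddle point is early.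

The next question is how the two cleavages run along the path. The path has a single stage, and along the path N9-C3 and C7-N2 change together. At the transition state, N9-C3 and C7-N2 are about equally far along. The motion across the saddle point is a mode with a single imaginary frequency of 489i cm-1. C7-N2 makes up 46% of the stretching of the two breaking bonds in the imaginary mode, and N9-C3 makes up 54% of the stretching of the two breaking bonds in the imaginary mode.

The charges come atom by atom. The calculation sets a charge of 0.19 e on C7 at the reactant end of the path beside a charge of 0.20 e on C7 at the transition state. Next come a charge of -0.11 e on N2 at the reactant end of the path and a charge of -0.08 e on N2 at the transition state. The other end of the bridge pairs a charge of -0.10 e on N9 at the reactant end of the path with a charge of -0.06 e on N9 at the transition state. Its carbon partner has a charge of -0.09 e on C3 at the reactant end of the path and a charge of -0.11 e on C3 at the transition state.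

That leaves the energies. What follows is electronic energy at ωB97M-V/def2-TZVP on geometries from B3LYP-D3(BJ)/def2-SVP in the gas phase wherever nothing else is named, with each barrier counted from the reactant at its lowest located minimum. Over the whole step the calculation arrives at a reaction energy in electronic energy between the separate, relaxed molecules of the two sides at ωB97M-V/def2-TZVP//B3LYP-D3(BJ)/def2-SVP in the gas phase that comes to -36.8 kcal/mol. The climb to the saddle point comes last. The computed profile has a barrier in electronic energy above the reactant at its lowest located minimum at ωB97M-V/def2-TZVP//B3LYP-D3(BJ)/def2-SVP in the gas phase that comes to 9.9 kcal/mol. The blind forecast of 32.0 kcal/mol for the barrier in electronic energy above the reactant at its lowest located minimum at ωB97M-V/def2-TZVP//B3LYP-D3(BJ)/def2-SVP in the gas phase came out 22.1 kcal/mol too high.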